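Start with what the drawing puts on and next to the reacting atoms: `C[C@@H:3]1[C:2](=[O:5])[CH2:9][CH:6]=[C:1]1C(=O)C(F)(F)F>>C/[CH:3]=[C:1](\C(=O)C(F)(F)F)[CH:6]=[CH2:9].[C-:2]#[O+:5]`. As drawn, from left to right, this step is a cheletropic loss of carbon monoxide from a cyclic ketone to a diene.

What is the reactant? It is a five-membered cyclic ketone with one double bond in the ring. C2 is the carbonyl carbon, O5 is its oxygen, and its two ring neighbours are C3 and C9. What sits on C3? You find a methyl group and one hydrogen, and C3 is drawn as a stereocentre. C9 is a methylene carbon joined to C6, which bears one hydrogen. C6 is double-bonded to C1, and C1 carries a trifluoroacetyl group and is also bonded to C3.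

What stands on the product side? You have two molecules: an open-chain diene running over C9, C6, C1 and C3, and carbon monoxide, made of C2 and O5. Which bonds are gone? C3-C2 breaks, and so does C9-C2. Are any atoms newly joined? No pair of atoms that was apart in the reactant is bonded on the product side. In the diene, C3-C1 rises to a double bond, C6-C9 rises to a double bond, and C1-C6 drops to a single bond. C2-O5, a double bond in the ketone, is drawn as a triple bond in carbon monoxide, with a formal negative charge on C2 and a formal positive charge on O5.

By reaction energy is meant the difference between the separate, relaxed molecules of the two sides; the comparison is of electronic energies in the gas phase; both levels are run on one set of geometries, from B3LYP-D3(BJ)/def2-SVP. The reaction energy of this step is 30.2 kcal/mol at B3LYP/def2-SVP, 33.9 kcal/mol at B3LYP-D3(BJ)/def2-SVP, a shift of +3.7 kcal/mol. Among the 454 steps counted for this class, the same change of level shifts the reaction energy by +3.7 kcal/mol in the median, by +2.7 kcal/mol to +4.2 kcal/mol in eight of ten; this step is among those counted and lies inside that span. As to a further step of the class, the estimate of the reaction energy at B3LYP-D3(BJ)/def2-SVP is the value at B3LYP/def2-SVP plus 3.7 kcal/mol, allowing 1.0 kcal/mol (how far that span reaches from its median); that margin is on the change of level alone. On this step 30.2 kcal/mol plus 3.7 kcal/mol gives 33.9 kcal/mol, which is the value computed at B3LYP-D3(BJ)/def2-SVP to the tenth. With the geometries unchanged, a better level, ωB97M-V/def2-TZVP, gives this step a reaction energy of +29.0 kcal/mol.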